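`c1ccc2c(c1)oc(c(/C=C/C(=O)N1C(C=CCC1)=O)[c:2]2[O-:9])=O.[CH2:7](C=C)[Br:8]`

Two bonds concern you here, O9-C7 and C7-Br8. Look at the reaction as drawn: `c1ccc2c(c1)oc(c(/C=C/C(=O)N1C(C=CCC1)=O)[c:2]2[O-:9])=O.[CH2:7](C=C)[Br:8]>>c1(c(=O)oc2c([c:2]1[O:9][CH2:7]C=C)cccc2)/C=C/C(=O)N1CCC=CC1=O.[Br-:8]`. In the reactants, O9 sits on C2 of the substrate and carries the negative formal charge, while C7 is the methylene carbon of the allyl bromide, bonded to Br8. In the products, O9-C7 is a new bond, C7-Br8 is lost, and Br8 stands alone as a bromide ion. In kind, the step is a halide displacement at carbon by an aryloxide.

What do you want to know about this step? What is the barrier? In which kind of energy do you quote it, and from what do you count it? You are about to see one saddle point quoted as several numbers.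

Now the energies: numbers mean gas-phase electronic energy, counted from the separated molecules, save where noted. Both geometries and energies were computed with a neural network potential named OrbMol v2. On that footing, the saddle point of this step has a barrier of 15.2 kcal/mol, in electronic energy, above the separate molecules. One initial conformer underlies the barrier.

Next, the kind of energy. The treatment of low modes after Grimme places each vibration's entropy between that of a harmonic oscillator and that of a free rotor, the softer the vibration the closer to the rotor, and zero-point energy and enthalpy stay harmonic. What does free energy do to your number? The barrier counted from the isolated molecules rises by 13.6 kcal/mol once free energy (298 K and 1 atm, low modes treated after Grimme) is used instead of electronic energy. The saddle point now has a barrier of 28.8 kcal/mol, in free energy, above the separated molecules.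

And the zero of the count? You can take the substrate and the allyl bromide apart, or bound to each other as a pair at the minimum on the reactant side. Back in electronic energy, the saddle point has a barrier of 25.3 kcal/mol, in electronic energy, above the partners' complex. Counting from the partners' complex instead of the isolated molecules puts 10.1 kcal/mol on the electronic barrier. In free energy, the same saddle point has a barrier of 26.0 kcal/mol, in free energy, above the partners' complex. The potential mimics ωB97M-V in def2-TZVPD.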